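The forecaster thought at first sight of the structures that no group on the reacting carbons would stabilize either molecule. The drawing is this one: `[CH2:6]=[NH+:5][CH2-:1].COC[CH:8]=[CH2:4]>>COC[C@@H:8]1[CH2:1][NH:5][CH2:6][CH2:4]1`. As drawn, from left to right, this step is a 1,3-dipolar cycloaddition of an azomethine ylide to an alkene. Partner A is `[CH2:6]=[NH+:5][CH2-:1]`, which bears C1, N5 and C6, and partner B is `[CH2:4]=[CH:8]COC`, which bears C4 and C8.

Reading the drawing, C6-C4 and C1-C8 form and close a five-membered ring of C1, N5, C6, C4 and C8. C6-N5 drops to a single bond, and C4-C8 drops to a single bond. The methoxymethyl group stands on C8.

The forecaster reasoned that partner A would be a high-lying dipole and that its occupied orbital would feed the empty orbital of partner B. From that pairing it inferred a small electronic barrier. The forecaster reasoned that the free-energy barrier above the complex would then come mainly from lost translational and rotational freedom and from mild distortion of the termini, but was mistaken about that freedom, most of which is already lost when the complex forms. The forecaster argued that the methoxymethyl group would hold C1-C8 back a little, and that C6-C4 should be the shorter of the two forming bonds, with both still long. A small electronic barrier and a strongly exergonic reaction should put the transition state early on the path.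

What has to be known first is how far apart the reacting carbons stand at the saddle point. The optimised structure has C6-C4 at 2.51 Å at the transition state. The forecast of 2.22 Å for C6-C4 turned out 0.29 Å too short. For the bond from C1, the calculation has C1-C8 at 2.52 Å; the forecast of 2.35 Å for C1-C8 turned out 0.17 Å too short. Set side by side, C6-C4 at the transition state, 2.51 Å, and C1-C8, 2.52 Å, are about the same. A distance needs a yardstick, so what do these bonds measure at the far end? The product end supplies it, with C6-C4 at 1.56 Å at the product end of the path and C1-C8 at 1.55 Å.

Distances alone leave a question open, and answering it takes a definition: by bond order is meant the Wiberg bond order in the IAO basis, by charge the IAO charge, at B3LYP-D3(BJ)/def2-SVP. The saddle point carries a bond order of 0.24 for C6-C4 at the transition state and a bond order of 0.23 for C1-C8. And the bonds of the two partners themselves? The same structure has a bond order of 1.35 for C6-N5, a bond order of 1.69 for C4-C8 and a bond order of 1.35 for N5-C1. On average the two forming bonds stand at 19% of their change in bond order. On the place of the saddle point along the path, the blind forecast that the transition state would be early holds: the transition state is early.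

Which pair of frontier orbitals sits nearest in energy? The gap from the HOMO of partner A to the LUMO of partner B at B3LYP-D3(BJ)/def2-SVP, 4.3 eV, is smaller than the gap from the HOMO of partner B to the LUMO of partner A at B3LYP-D3(BJ)/def2-SVP, 7.1 eV. And which way does charge travel between the two molecules? Partner A has given up 0.13 e of charge at the transition state, and partner B has taken up 0.13 e of charge at the transition state.

Energies come next, and their terms need fixing: unless something else is named, barriers are counted from the complex of the two partners and given in free energy (low modes after Grimme, 1 M), in the gas phase, at ωB97M-V/def2-TZVP//B3LYP-D3(BJ)/def2-SVP. What does it cost to bring each partner into its saddle-point shape? The electronic distortion energy of partner A at B3LYP-D3(BJ)/def2-SVP in the gas phase, 5.0 kcal/mol, and that of partner B, 4.0 kcal/mol, are about the same. Against that cost stands an electronic interaction energy of -11.6 kcal/mol between the two distorted partners at the transition state at B3LYP-D3(BJ)/def2-SVP in the gas phase.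

Two questions remain. Where does the path end in energy? The step closes with a reaction energy that comes to -61.1 kcal/mol between the minima at the two ends of the path, in free energy (low modes after Grimme, 1 M) at ωB97M-V/def2-TZVP//B3LYP-D3(BJ)/def2-SVP in the gas phase. And how high is the pass itself? The calculation arrives at a barrier that comes to 4.9 kcal/mol above the complex of the two partners, in free energy (low modes after Grimme, 1 M) at ωB97M-V/def2-TZVP//B3LYP-D3(BJ)/def2-SVP in the gas phase. The blind forecast of 14.0 kcal/mol for the barrier in free energy (low modes after Grimme, 1 M) above the complex of the two partners at ωB97M-V/def2-TZVP//B3LYP-D3(BJ)/def2-SVP in the gas phase turned out 9.1 kcal/mol too high.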